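The acyl azide `[N-:7]=[N+:3]=[N:2][C:5](=O)[C:1]1(c2ncco2)CCC1` holds a four-membered carbon ring and a five-membered oxazole ring with one oxygen and one nitrogen. C1 is a member of the carbon ring and bears two groups: the oxazole ring, joined through the carbon that stands between that ring's oxygen and nitrogen, and the carbonyl carbon C5. C5 bears the carbonyl oxygen and the azide chain, which is bound to it through N2. N3 is the middle atom of that chain, with a formal positive charge, and N7 is its end atom, with a formal negative charge. The step as drawn is `O=[C:5]([N:2]=[N+:3]=[N-:7])[C:1]1(c2ncco2)CCC1>>[N:7]#[N:3].O=[C:5]=[N:2][C:1]1(c2ncco2)CCC1`. The step drawn here, read from left to right, is a Curtius rearrangement. The left side is this one molecule, and the right side has two. One is dinitrogen, `[N:7]#[N:3]`, made of N3 and N7. The other is the isocyanate `O=[C:5]=[N:2][C:1]1(c2ncco2)CCC1`, in which N2 stands between C1 and C5, and C5 is doubly bonded to both N2 and its oxygen. C1-N2 is the new bond on the product side. C1-C5 and N2-N3 are gone. C5-N2 rises to a double bond, and N3-N7 rises to a triple bond. By reaction energy is meant the difference between the separate, relaxed molecules of the two sides; electronic energies in the gas phase are used throughout; one set of geometries, optimised at B3LYP-D3(BJ)/def2-SVP, serves both levels. From B3LYP/def2-SVP to B3LYP-D3(BJ)/def2-SVP this step's reaction energy goes from -47.8 kcal/mol to -44.5 kcal/mol: a shift of +3.3 kcal/mol. For this class (224 counted steps), the shift has its median at +3.2 kcal/mol; +2.4 kcal/mol to +3.8 kcal/mol holds eight of ten; among those counted, this step lies inside that span. For a further step of this class, its reaction energy at B3LYP/def2-SVP plus 3.2 kcal/mol stands for the one at B3LYP-D3(BJ)/def2-SVP, usually to within 0.8 kcal/mol (how far the span above reaches from its median); what the margin covers is the shift's spread among the counted steps, not the error of either level. This step by the rule: -47.8 kcal/mol plus 3.2 kcal/mol comes to -44.6 kcal/mol, against -44.5 kcal/mol at B3LYP-D3(BJ)/def2-SVP; the difference, 0.1 kcal/mol, is inside the margin.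

How often such an estimate holds was counted on some computed cases of the class; for further cases it may hold less often.

On the same geometries the more reliable ωB97M-V/def2-TZVP gives this step a reaction energy of -54.0 kcal/mol.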